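`CC(C)O[C:5](=[O:10])[CH:7]=[C:8]=[O:2].FC(F)(F)[C:3]#[CH:4]>>CC(C)O[c:5]1[o:10][c:3](C(F)(F)F)[cH:4][c:8](=[O:2])[cH:7]1`

`C[C:5](=[O:10])[CH:7]=[C:8]=[O:2].FC(F)(F)[C:3]#[CH:4]>>C[c:5]1[o:10][c:3](C(F)(F)F)[cH:4][c:8](=[O:2])[cH:7]1`

Taken from left to right as drawn, each of the two reactions is a [4+2] cycloaddition of an alpha-oxoketene with an alkyne to a 4H-pyran-4-one.

One group separates the two reactions: C5 bears an isopropoxy group, bound through its oxygen, in the isopropoxy member and a methyl group in the methyl member. The left-hand side of each reaction holds two separate molecules. One is the alpha-oxoketene, an open chain in which C5 carries O10 as a carbonyl oxygen and is joined to C7; C7 is joined to C8, the ketene carbon, which ends in O2. The other is the alkyne, with C3 triply bonded to C4, a trifluoromethyl group on C3 and a hydrogen on C4. The right-hand side holds one molecule, a six-membered ring of C5, O10, C3, C4, C8 and C7, with O2 outside the ring on C8. Two bonds are new in it: O10-C3 and C8-C4. No pair of atoms bonded on the left-hand side has lost its connection on the right-hand side. With the ring drawn in localised double bonds, O10-C5 drops to a single bond, C7-C8 drops to a single bond, C3-C4 drops to a double bond, and C5-C7 rises to a double bond. The changed group stands on C5 on both sides, directly on an atom whose bonds change. C5 is next to O10, an end of the new bond O10-C3, and two bonds away from C8, an end of the new bond C8-C4.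

Structures are not part of the comparison: reactants and products are those of B3LYP-D3(BJ)/def2-SVP, and so are the harmonic frequencies; right-hand side less left-hand side, taken between the separate, relaxed molecules of the two sides: that is either member's reaction energy; only the kind of energy changes; level and medium stay B3LYP-D3(BJ)/def2-SVP and the gas phase; lower means further towards the negative; at 1.0 kcal/mol or less apart, two reaction energies are too close to call; in the free energies the temperature is 298.15 K and each molecule is an ideal gas at 1 atm; two molecules end as one in both reactions: translation and rotation are given up for vibration, a loss of entropy that the free energy counts and the electronic energy does not.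

In electronic energy the isopropoxy member shows a reaction energy of -51.8 kcal/mol, the methyl member one of -66.6 kcal/mol: the methyl member is lower in reaction energy by 14.8 kcal/mol.

Taken in free energy, the reaction energy is -33.9 kcal/mol in the isopropoxy member's case and -47.5 kcal/mol in the methyl member's; the methyl member's reaction energy is the lower of the two, by 13.6 kcal/mol.

The difference, the methyl member's reaction energy less the isopropoxy member's, is itself a reaction energy: that of a formal exchange, the methyl member's reaction run forwards and the isopropoxy member's run backwards.

The shifts from electronic energy to free energy are +17.9 kcal/mol (the isopropoxy member) and +19.1 kcal/mol (the methyl member); the difference between the two changes by 1.2 kcal/mol, from -14.8 kcal/mol to -13.6 kcal/mol.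

For this class the count runs over 335 pairs, which draw on 231 reactions: signs aside, the median is 18.8 kcal/mol for a reaction energy's shift and 0.5 kcal/mol for a difference's change, and 1.1 kcal/mol bounds the change in eight pairs out of ten; a lower member is named in electronic energy in 218 pairs; in free energy that member stays lower in 202, gives way in none, and the call is too close in 16; this pair is one of the pairs counted for the class.

In the case of one more pair from this class, no correction is applied: the difference in electronic energy is taken over in free energy, and eight times out of ten that misses by 1.1 kcal/mol or less; in 202 of the 218 ranked pairs the lower member stays the same; a difference changes by 0.5 kcal/mol in the median, a reaction energy on its own shifts by 18.8 kcal/mol: at least twice as much; whether the harmonic treatment is right in itself, these counts do not say.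

The rule, applied to this pair, misses by 1.2 kcal/mol, outside the 1.1 kcal/mol allowed; the methyl member stays the lower member, in electronic energy and in free energy.

How often such an estimate holds was counted on some computed cases of the class; for further cases it may hold less often.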